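Let us start with what the forecaster could see, and what it could not. It saw the two structures, the bonds that change, the level and the medium. It saw no number of the calculation. You sit in the same seat. Here is the reaction: `[H]/[N:9]=[CH:6]/[O:2][CH:8](C)O>>C[CH:8](O)[NH:9][CH:6]=[O:2]`.

Read the left side first. C8 carries a methyl group and a hydroxyl group, and it is tied to O2. O2 sits on C6, and C6 is double-bonded to N9, which bears one hydrogen. On the right, C8 is tied to N9, and O2 is a carbonyl oxygen on C6. What has to change? C8-O2 breaks and C8-N9 forms. C6-O2 rises to a double bond and C6-N9 drops to a single bond. At the transition state the reacting atoms form a ring of four atoms: O2, C6, N9 and C8.

What can you say from this alone? The forecaster reasoned that a shift of this kind would be intrinsically difficult, since the migrating carbon could not interact well with both ends at once. It expected the four-membered ring to force bad angles at C6. The forecaster argued that the hydroxyl and methyl groups on C8 would help by donating electron density into it. It reasoned that separated charge would still be costly, and it guessed its barrier from that balance.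

And the shape of the saddle point? The forecaster reasoned that the four-center geometry would force both partial bonds to be long and of similar length. It expected C8-O2 to be stretched and C8-N9 to be somewhat longer still. It judged the transition state central.

Now to the calculation. How high is the climb? Energies are given in electronic energy at M06-2X/def2-TZVP//B3LYP-D3(BJ)/def2-SVP in the gas phase, unless something else is named, and a barrier is counted from the minimum at the reactant end of the path. The barrier in electronic energy above the minimum at the reactant end of the path in the gas phase, always with the saddle point and the minima on both sides as optimised at B3LYP-D3(BJ)/def2-SVP, comes to 41.8 kcal/mol at B3LYP-D3(BJ)/def2-SVP, 45.6 kcal/mol at ωB97M-V/def2-TZVP and 49.2 kcal/mol at M06-2X/def2-TZVP. The blind forecast of 38.0 kcal/mol for the barrier in electronic energy above the minimum at the reactant end of the path at M06-2X/def2-TZVP//B3LYP-D3(BJ)/def2-SVP in the gas phase was 11.2 kcal/mol too low. For the step as a whole, the calculation has a reaction energy of -13.8 kcal/mol in electronic energy between the minima at the two ends of the path at M06-2X/def2-TZVP//B3LYP-D3(BJ)/def2-SVP in the gas phase.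

Next, the two partial bonds. On the oxygen side, the path opens with a C8-O2 distance of 1.45 Å at the reactant end of the path and reaches a C8-O2 distance of 2.25 Å at the transition state. The forecast of 1.95 Å for C8-O2 was 0.30 Å too short. The nitrogen side has a C8-N9 distance of 1.48 Å at the product end of the path, set against a C8-N9 distance of 2.43 Å at the transition state. The forecast of 2.15 Å for C8-N9 was 0.28 Å too short.

Lengths are one measure, and you can take a second one from the electrons. By bond order is meant the Wiberg bond order in the IAO basis, by charge the IAO charge, at B3LYP-D3(BJ)/def2-SVP. The saddle point has C8-N9 with a bond order of 0.22 at the transition state and C8-O2 with a bond order of 0.24. Around C6 you find C6-O2 with a bond order of 1.39 and C6-N9 with a bond order of 1.62. How far has each reacting bond come? C8-N9 has made 23% of its change in bond order, and C8-O2 has made 73% of its change in bond order. As for the sequence, along the path C8-O2 changes before C8-N9. The two forming and breaking bonds have made 48% of their change in bond order on average at the transition state. Beside that stands a synchronicity of 0.48 at the transition state. The blind forecast that the transition state would be central holds: the transition state is central.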